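What sits on the reacting atoms in `CS[C:5](=[S:2])[O:8][c:3]1ccc(-c2ccc(Cl)cc2)cc1`? C5 carries a methylthio group, the doubly bonded sulfur S2 and the oxygen O8. O8 joins C5 to C3, a carbon of a benzene ring, and the position para to C3 bears a chlorophenyl ring. Drawn in full, the step is `CS[C:5](=[S:2])[O:8][c:3]1ccc(-c2ccc(Cl)cc2)cc1>>CS[C:5]([S:2][c:3]1ccc(-c2ccc(Cl)cc2)cc1)=[O:8]`.

The step drawn here, read from left to right, is a 1,3 shift of an aryl group from oxygen to sulfur in O-aryl thiono compounds.

What has to change? C3-S2 forms and C3-O8 breaks. O8-C5 rises to a double bond and C5-S2 drops to a single bond. The drawing alone carries no energy, so a sceptic has two things to ask. How high is the barrier to this exchange, and how far does the figure differ from one level to another? The saddle point and the minima on both sides were optimised at B3LYP-D3(BJ)/def2-SVP, and every other level here is a single point on those geometries.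

Unless the sentence names something else, read every energy as electronic energy at B3LYP-D3(BJ)/def2-SVP in the gas phase and every barrier as measured from the reactant at its lowest located minimum.

Begin with the level that found the geometry, which arrives at a 40.1 kcal/mol barrier at B3LYP-D3(BJ)/def2-SVP in the gas phase, in electronic energy, above the reactant at its lowest located minimum. What does a second level say on the same geometries? One single point brings a 45.2 kcal/mol barrier at M06-2X/6-31G(d)//B3LYP-D3(BJ)/def2-SVP in the gas phase, in electronic energy, above the reactant at its lowest located minimum. What happens with that functional kept and the basis set changed? The calculation then comes to a 43.5 kcal/mol barrier at M06-2X/6-311+G(d,p)//B3LYP-D3(BJ)/def2-SVP in the gas phase, in electronic energy, above the reactant at its lowest located minimum. Another single point returns a 44.3 kcal/mol barrier at ωB97X-D/def2-SVP//B3LYP-D3(BJ)/def2-SVP in the gas phase, in electronic energy, above the reactant at its lowest located minimum. The next one in the series brings a 41.7 kcal/mol barrier at ωB97M-V/def2-TZVP//B3LYP-D3(BJ)/def2-SVP in the gas phase, in electronic energy, above the reactant at its lowest located minimum. The last of them returns a 38.7 kcal/mol barrier at PBE0-D3(BJ)/def2-TZVP//B3LYP-D3(BJ)/def2-SVP in the gas phase, in electronic energy, above the reactant at its lowest located minimum.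

What of the product's end of the path? The level of the geometry assigns a -13.5 kcal/mol reaction energy at B3LYP-D3(BJ)/def2-SVP in the gas phase, in electronic energy, between the reactant and the product, each at its lowest located minimum. The first pair of single points gives a -11.8 kcal/mol reaction energy at M06-2X/6-31G(d)//B3LYP-D3(BJ)/def2-SVP in the gas phase, in electronic energy, between the reactant and the product, each at its lowest located minimum and a -13.7 kcal/mol reaction energy at M06-2X/6-311+G(d,p)//B3LYP-D3(BJ)/def2-SVP in the gas phase, in electronic energy, between the reactant and the product, each at its lowest located minimum. The second pair gives a -13.4 kcal/mol reaction energy at ωB97X-D/def2-SVP//B3LYP-D3(BJ)/def2-SVP in the gas phase, in electronic energy, between the reactant and the product, each at its lowest located minimum and a -14.9 kcal/mol reaction energy at ωB97M-V/def2-TZVP//B3LYP-D3(BJ)/def2-SVP in the gas phase, in electronic energy, between the reactant and the product, each at its lowest located minimum. The remaining single point assigns a -15.9 kcal/mol reaction energy at PBE0-D3(BJ)/def2-TZVP//B3LYP-D3(BJ)/def2-SVP in the gas phase, in electronic energy, between the reactant and the product, each at its lowest located minimum.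

Now each barrier has to be held against the level of the geometry. In which direction does each gap run, and how wide is it? Taking the levels in the same sequence, set against B3LYP-D3(BJ)/def2-SVP, M06-2X/6-31G(d)//B3LYP-D3(BJ)/def2-SVP raises the barrier, counted from the reactant at its lowest located minimum, by 5.1 kcal/mol; both barriers are in electronic energy in the gas phase.

With the basis set changed, set against B3LYP-D3(BJ)/def2-SVP, M06-2X/6-311+G(d,p)//B3LYP-D3(BJ)/def2-SVP raises the barrier, counted from the reactant at its lowest located minimum, by 3.4 kcal/mol; both barriers are in electronic energy in the gas phase.

For the next single point, set against B3LYP-D3(BJ)/def2-SVP, ωB97X-D/def2-SVP//B3LYP-D3(BJ)/def2-SVP raises the barrier, counted from the reactant at its lowest located minimum, by 4.2 kcal/mol; both barriers are in electronic energy in the gas phase.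

The one after it gives a gap of its own: set against B3LYP-D3(BJ)/def2-SVP, ωB97M-V/def2-TZVP//B3LYP-D3(BJ)/def2-SVP raises the barrier, counted from the reactant at its lowest located minimum, by 1.6 kcal/mol; both barriers are in electronic energy in the gas phase.

Lastly, set against B3LYP-D3(BJ)/def2-SVP, PBE0-D3(BJ)/def2-TZVP//B3LYP-D3(BJ)/def2-SVP lowers the barrier, counted from the reactant at its lowest located minimum, by 1.4 kcal/mol; both barriers are in electronic energy in the gas phase.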